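The frontier orbitals open this case, and they belong to two named molecules: partner A is `[CH2:1]=[N+:6]([O-:5])C1CC1`, which bears C1, O5 and N6, and partner B is `[CH2:9]=[N:3]C`, which bears N3 and C9. On the occupied side, the calculation places the HOMO of partner A at -6.1 eV at B3LYP-D3(BJ)/def2-SVP and the HOMO of partner B at -6.9 eV at B3LYP-D3(BJ)/def2-SVP. On the empty side stand the LUMO of partner A at -0.7 eV at B3LYP-D3(BJ)/def2-SVP and the LUMO of partner B at -0.3 eV at B3LYP-D3(BJ)/def2-SVP. Which pairing of filled and empty orbitals lies closer? Across the two partners, the pairings come to a gap of 5.9 eV from the HOMO of partner A to the LUMO of partner B at B3LYP-D3(BJ)/def2-SVP and a gap of 6.1 eV from the HOMO of partner B to the LUMO of partner A at B3LYP-D3(BJ)/def2-SVP.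

The step is drawn as `C1CC1[N+:6](=[CH2:1])[O-:5].C[N:3]=[CH2:9]>>C[N:3]1[O:5][N:6](C2CC2)[CH2:1][CH2:9]1`. As drawn, from left to right, this step is a 1,3-dipolar cycloaddition of a nitrone to an imine. This way round is computed here as a rival to the other one; whether partners of these two kinds take it in an experiment is not said here.

Partner A carries a formal positive charge on N6 and a formal negative charge on O5. A cyclopropyl group stands on N6, a methyl group stands on N3, and C1 and C9 are both methylene ends. Two bonds form, C1-C9 and O5-N3. C1-N6 drops to a single bond, and so does C9-N3. The drawn product holds a five-membered ring.

How long are the new bonds at the transition state? The optimised structure shows a single imaginary frequency of 451i cm-1, and it has C1-C9 at 1.90 Å and O5-N3 at 2.23 Å at the transition state. The bond orders are of Wiberg's kind, in the IAO basis and the charges are IAO charges, at B3LYP-D3(BJ)/def2-SVP. How far has each new bond come? In the calculation, C1-C9 stands at 58% of its change in bond order at the transition state, and O5-N3 stands at 35% of its change in bond order. C1-C9 is further along than O5-N3 at the transition state. This is a central transition state, and along the path the bonds change in one stage.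

Which partner gives up electrons on the way there? Partner A has given up 0.09 e of charge at the transition state, and partner B has taken up 0.09 e of charge at the transition state.

What does it cost to bend each partner into shape, and how high is the step? What follows is enthalpy at ωB97M-V/def2-TZVP on geometries from B3LYP-D3(BJ)/def2-SVP in the gas phase wherever nothing else is named, with each barrier counted from the separated molecules. For the bending, the electronic distortion energy of partner A at B3LYP-D3(BJ)/def2-SVP in the gas phase, 19.2 kcal/mol, is larger than that of partner B, 12.5 kcal/mol. Set against this stands an electronic interaction energy of -19.1 kcal/mol between the two distorted partners at the transition state at B3LYP-D3(BJ)/def2-SVP in the gas phase. The climb itself comes out as a 20.6 kcal/mol barrier in enthalpy above the separated molecules at ωB97M-V/def2-TZVP//B3LYP-D3(BJ)/def2-SVP in the gas phase. Where does the step end? Its end point is given by a 0.8 kcal/mol reaction energy in enthalpy between the separate, relaxed molecules of the two sides at ωB97M-V/def2-TZVP//B3LYP-D3(BJ)/def2-SVP in the gas phase.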